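What the forecaster could see were two drawn molecules, the list of bonds that change, the method and the medium; what it could not see was any number from the calculation. The reaction is `Br[C:6]([CH:8]=[CH2:4])=[CH2:2].COC(=O)[C:1](Br)=[CH2:3]>>COC(=O)[C@:1]1(Br)[CH2:2][C:6](Br)=[CH:8][CH2:4][CH2:3]1`, and partner A is `[CH2:4]=[CH:8][C:6](=[CH2:2])Br`, which bears C2, C4, C6 and C8, and partner B is `[CH2:3]=[C:1](Br)C(=O)OC`, which bears C1 and C3. Read off the drawings, C4-C3 forms and C2-C1 forms, and a ring of six carbons results. C4-C8 drops to a single bond, C6-C2 drops to a single bond, C3-C1 drops to a single bond, and C8-C6 rises to a double bond. C6 carries a bromine. C1 carries a bromine and the ester group and has four non-hydrogen neighbours in the product, whereas C3 is a methylene end.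

From these drawings the forecaster reasoned that the two new bonds would develop unequally. It reasoned that the unsubstituted C3 should be the natural site for the tighter contact with C4. The bond to C1 was expected to be the longer one at the saddle point, since the forecaster thought that an atom bearing both bromine and ester would be reached with more difficulty. For the barrier the forecaster assumed that the cost of bringing two molecules together would be the main term, with a smaller electronic cost of reorganising the bonds expected on top. The forecaster judged that the bromine on partner B should help somewhat, that the bromine on partner A should matter little, and that the exo approach would cost a little. With bonding thought to be only partly developed, the saddle point was expected to lie close to the reactant side.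

The optimised saddle point is exo, with the reacting atoms in a ring of six, and it has a single imaginary frequency of 480i cm-1. At the methylene end the structure has C4-C3 at 2.07 Å at the transition state. On this distance, the forecast of 2.10 Å for C4-C3 came out 0.03 Å too long, which counts as a hit. At the substituted carbon the calculation finds C2-C1 at 2.50 Å. The forecast of 2.60 Å for C2-C1 came out 0.10 Å too long, which counts as a hit.

How far the bonding has come is a matter of bond orders, and the charges are IAO charges and the bond orders are of Wiberg's kind, in the IAO basis, at B3LYP-D3(BJ)/def2-SVP. By that count C4-C3 has made 45% of its change in bond order at the transition state, and C2-C1 has made 25% of its change in bond order. Across the pair, on average the two forming bonds stand at 35% of their change in bond order. As to where the saddle point lies along the way, the blind forecast that the transition state would be early holds: this is an early transition state.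

The height of the saddle point remains, and here a convention is needed: barriers are counted from the separated molecules; unless something else is named they are given in free energy (low modes after Grimme, 1 atm), in the gas phase, at B3LYP-D3(BJ)/def2-TZVP//B3LYP-D3(BJ)/def2-SVP. Splitting the electronic energy between the two molecules, the electronic distortion energy of partner A at B3LYP-D3(BJ)/def2-SVP in the gas phase, 18.8 kcal/mol, is larger than that of partner B, 10.7 kcal/mol. Set against these costs is an electronic interaction energy of -18.5 kcal/mol between the two distorted partners at the transition state at B3LYP-D3(BJ)/def2-SVP in the gas phase. The ring closure itself has a reaction energy in free energy (low modes after Grimme, 1 atm) between the separate, relaxed molecules of the two sides at B3LYP-D3(BJ)/def2-TZVP//B3LYP-D3(BJ)/def2-SVP in the gas phase that comes to -23.5 kcal/mol. For the climb the computed result is a barrier of 30.3 kcal/mol in free energy (low modes after Grimme, 1 atm) above the separated molecules at B3LYP-D3(BJ)/def2-TZVP//B3LYP-D3(BJ)/def2-SVP in the gas phase. Against this value, the blind forecast of 26.0 kcal/mol for the barrier in free energy (low modes after Grimme, 1 atm) above the separated molecules at B3LYP-D3(BJ)/def2-TZVP//B3LYP-D3(BJ)/def2-SVP in the gas phase came out 4.3 kcal/mol too low. For steps of this kind the more reliable ωB97M-V/def2-TZVP puts the reaction energy about 10 kcal/mol lower than B3LYP-D3(BJ)/def2-TZVP does, which would make it about -34 kcal/mol in free energy for this step.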